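`CO/[CH:8]=[CH:3]/[CH:4]=[CH2:7].FC(F)[CH:1]=[O:2]`

What does exchanging the group on the aldehyde carbon C1, difluoromethyl in one reaction and 2-chlorophenyl in the other, do to the barrier and to the transition state of this ring closure?

Both reactions keep the same diene, `CO/[CH:8]=[CH:3]/[CH:4]=[CH2:7]`, with its methoxy group on C8 and its methylene end at C7, and both keep the aldehyde unit of C1 and O2. The difluoromethyl member is drawn as `CO/[CH:8]=[CH:3]/[CH:4]=[CH2:7].FC(F)[CH:1]=[O:2]>>CO[C@H:8]1[CH:3]=[CH:4][CH2:7][C@@H:1](C(F)F)[O:2]1`. The 2-chlorophenyl member brings `Clc1ccccc1[CH:1]=[O:2]` to the same diene and ends in `CO[C@H:8]1[CH:3]=[CH:4][CH2:7][C@@H:1](c2ccccc2Cl)[O:2]1`. In each reaction C7-C1 and C8-O2 form, C1-O2, C3-C8 and C7-C4 drop to single bonds, and C4-C3 rises to a double bond. The drawn product holds a ring of six atoms: C1, O2, C8, C3, C4 and C7.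

The one change sits directly on C1, an atom that gains a new bond. O2, the atom that takes up the other new bond, is bonded to C1. C7 and C8 carry nothing that differs. Four questions stand open. How far apart do the two barriers lie? Does C7-C1, at the atom bearing the group, differ between the members at the transition state? Does C8-O2, one atom further off, differ? Where does each reaction end?

Here the level is ωB97M-V/def2-TZVP//B3LYP-D3(BJ)/def2-SVP in the gas phase, energies are told in electronic energy and a barrier is measured from the separated molecules, save where something else is named. In the calculation, from the 2-chlorophenyl member to the difluoromethyl member the barrier in electronic energy above the separated molecules at ωB97M-V/def2-TZVP//B3LYP-D3(BJ)/def2-SVP in the gas phase goes down by 3.8 kcal/mol, from 15.8 kcal/mol to 12.0 kcal/mol.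

Now for each transition state in turn. The difluoromethyl member passes through an endo transition state whose reacting atoms form a ring of six atoms, and the 2-chlorophenyl member through an endo one with a ring of six atoms. The charges are IAO charges and the bond orders are of Wiberg's kind, in the IAO basis, at B3LYP-D3(BJ)/def2-SVP. Begin at C1, the carbon that carries the group. Looking at this carbon and its reacting neighbours, the two members are about the same in the C7-C1 distance, the charge on C7, the charge on C8, the charge on C1 and the charge on O2, all at the transition state. The optimised structures show C7-C1 at 1.99 Å and C8-O2 at 2.24 Å at the transition state of the difluoromethyl member, and C7-C1 at 2.00 Å and C8-O2 at 2.09 Å at the transition state of the 2-chlorophenyl member.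

Turn next to C8-O2, the bond whose oxygen sits on C1. C8-O2 at the transition state of the 2-chlorophenyl member, 2.09 Å, is shorter than that bond at the transition state of the difluoromethyl member, 2.24 Å. Within each member, which of the two new bonds has come further? At the transition state of the difluoromethyl member, C7-C1 is further along than C8-O2, and at the transition state of the 2-chlorophenyl member, C7-C1 is further along than C8-O2. Along the path as a whole, the transition state is early in both members.

The barriers have a second reading from the geometry calculation: the barrier in electronic energy above the separated molecules at B3LYP-D3(BJ)/def2-SVP in the gas phase for the difluoromethyl member, 6.1 kcal/mol, is lower than that for the 2-chlorophenyl member, 11.5 kcal/mol. For the far end of the path, the reaction energy in electronic energy between the separate, relaxed molecules of the two sides at ωB97M-V/def2-TZVP//B3LYP-D3(BJ)/def2-SVP in the gas phase for the difluoromethyl member, -35.3 kcal/mol, is lower than that for the 2-chlorophenyl member, -26.1 kcal/mol.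

Which C8-O2 distance goes with which barrier in this pair?

In this pair the lower barrier in electronic energy above the separated molecules at ωB97M-V/def2-TZVP//B3LYP-D3(BJ)/def2-SVP in the gas phase goes with the longer C8-O2 distance at the transition state.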